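Start with what the forecaster had in front of it: the drawn structures, the bonds that change, the level and the medium. It had no energy, no distance and no bond order from the calculation. Here is the same drawing for you: `[H]/N=[C:9](\[CH3:4])[C:3](C)(N)[C:1](=O)O>>C[C:3](N)=[C:9]=N.O=[C:1](O)[CH3:4]`.

Read it from the left. C3 is a quaternary carbon: it bears a methyl group, an amino group, the carboxyl carbon C1 and the imine carbon C9. C9 in turn bears the methyl carbon C4. What has to change? C4-C9 breaks, C3-C1 breaks and C4-C1 forms, while C3-C9 rises to a double bond. So the methyl carbon moves from C9 to C1, one fragment leaves as acetic acid, and the other keeps C3, C9, the two nitrogen atoms and the remaining methyl group.

How costly should that be? The forecaster reasoned that an alkyl carbon would migrate poorly because it would have no lone pair or pi system to bridge two centers. The forecaster argued that a ring of the four atoms C4, C9, C3 and C1 would force acute angles at C9 and C1. The forecaster judged that the amino group and the oxygens on C1 would help only a little. The forecaster reasoned that losing two carbon-carbon sigma bonds for one new one would be costly, and that a cumulated double bond would add to the bill. It expected a barrier in the range of other alkyl shifts coupled to fragmentation.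

And where on the path should the saddle point lie? The forecaster assumed that the products would lie not strongly downhill, so the transition state should sit roughly midway. The forecaster expected C3-C1 and C4-C1 both to be stretched at that point, with C3-C1 a little shorter than C4-C1. The forecaster concluded that the position would be central.

Now the calculation. Unless something else is named, an energy here is an electronic energy at ωB97M-V/def2-TZVP on geometries from B3LYP-D3(BJ)/def2-SVP in the gas phase, and a barrier is counted from the minimum at the reactant end of the path. How high is the climb? For this step the calculation gives a 96.7 kcal/mol barrier in electronic energy above the minimum at the reactant end of the path at ωB97M-V/def2-TZVP//B3LYP-D3(BJ)/def2-SVP in the gas phase. The blind forecast of 68.0 kcal/mol for the barrier in electronic energy above the minimum at the reactant end of the path at ωB97M-V/def2-TZVP//B3LYP-D3(BJ)/def2-SVP in the gas phase was 28.7 kcal/mol too low. What does the whole step cost from end to end? Next comes a 27.5 kcal/mol reaction energy in electronic energy between the minima at the two ends of the path at ωB97M-V/def2-TZVP//B3LYP-D3(BJ)/def2-SVP in the gas phase.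

Next come the distances; take the bond that forms as your entry. The optimised structure has a C4-C1 distance of 1.86 Å at the transition state. The forecast of 2.18 Å for C4-C1 was 0.32 Å too long. Turn to the bond that breaks at the carboxyl carbon. It starts from a C3-C1 distance of 1.54 Å at the reactant end of the path and stands at a C3-C1 distance of 1.58 Å at the transition state. The forecast of 2.10 Å for C3-C1 was 0.52 Å too long. The methyl carbon's old bond goes from a C4-C9 distance of 1.51 Å at the reactant end of the path to a C4-C9 distance of 2.31 Å at the transition state.

How far has each bond come, then? By bond order is meant the Wiberg bond order in the IAO basis, by charge the IAO charge, at B3LYP-D3(BJ)/def2-SVP. In the calculation the two carbon-carbon bonds at C1 stand at a bond order of 0.59 for C4-C1 at the transition state and a bond order of 0.81 for C3-C1. At C9 the computed values are a bond order of 0.21 for C4-C9 and a bond order of 0.99 for C3-C9. Now the migrating carbon: C4 carries a charge of -0.42 e on C4 at the reactant end of the path and then a charge of -0.54 e on C4 at the transition state. Progress is the next question, bond by bond. C4-C1 has covered 59% of the way to its product bond order, and C3-C1 has covered 11% of the way to its product bond order. C4-C9 has covered 80% of the way to its product bond order. Along the path C4-C1 changes before C3-C1, and along the path C3-C1 lags behind C4-C9. The path runs in one stage. The three forming and breaking bonds have made 50% of their change in bond order on average at the transition state. The blind forecast that the transition state would be central holds: the transition state is central.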